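Bonds to make, reading off `c1csc([C:7]#[N+:8][O-:1])c1.O=C1CC[CH:2]=[C:6]1Br>>O=C1CC[C@H:2]2[C:7](c3cccs3)=[N:8][O:1][C@@:6]12Br`: C7-C2 and O1-C6. The step drawn here, read from left to right, is a 1,3-dipolar cycloaddition of a nitrile oxide to an alkene.

Left partner, `[O-:1][N+:8]#[C:7]c1cccs1`: C7 carries the thiophene ring and is triply bonded to N8, and N8 carries O1, with a formal plus charge on N8 and a formal minus charge on O1. Right partner, `O=C1CC[CH:2]=[C:6]1Br`: a five-membered ring ketone whose alkene carbons are C2 and C6. C6 carries the bromine and stands next to the carbonyl carbon, while C2 carries a hydrogen. C2-C6 drops to a single bond. C7-N8 is triple on the left and double on the right. The product has a new five-membered ring of C2, C7, N8, O1 and C6, fused to the carbocycle along C2-C6, and the bromine stays on C6, now bonded to O1 as well.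

The saddle point, where the reacting atoms form a ring of five atoms, and the minima on both sides were optimised at B3LYP-D3(BJ)/def2-SVP in the gas phase. Every other level here is a single point on those structures. What does each of these levels do to the barrier of this one saddle point? How high is the barrier at each, and what reaction energy comes out?

Unless something else is named, an energy here is an electronic energy at B3LYP-D3(BJ)/def2-SVP in the gas phase and a barrier is counted from the separated molecules. Take the change of basis set alone: in electronic energy in the gas phase, the change from B3LYP-D3(BJ)/def2-SVP to B3LYP-D3(BJ)/6-31G(d)//B3LYP-D3(BJ)/def2-SVP lowers the barrier, counted from the separated molecules, by 1.6 kcal/mol. Next, a different functional and a different basis set in one move: in electronic energy in the gas phase, the change from B3LYP-D3(BJ)/def2-SVP to M06-2X/def2-TZVP//B3LYP-D3(BJ)/def2-SVP raises the barrier, counted from the separated molecules, by 8.9 kcal/mol. The third single point is another such move: in electronic energy in the gas phase, the change from B3LYP-D3(BJ)/def2-SVP to PBE0-D3(BJ)/def2-TZVP//B3LYP-D3(BJ)/def2-SVP raises the barrier, counted from the separated molecules, by 2.9 kcal/mol. For the barriers themselves, keeping the structures of the saddle point and of the minima on both sides as B3LYP-D3(BJ)/def2-SVP gave them, the barrier in electronic energy above the separated molecules in the gas phase is 9.1 kcal/mol at B3LYP-D3(BJ)/def2-SVP, 7.5 kcal/mol at B3LYP-D3(BJ)/6-31G(d), 18.0 kcal/mol at M06-2X/def2-TZVP and 12.0 kcal/mol at PBE0-D3(BJ)/def2-TZVP.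

Now the product side. The level of the geometry gives the step a reaction energy of -37.7 kcal/mol at B3LYP-D3(BJ)/def2-SVP in the gas phase, in electronic energy, between the separate, relaxed molecules of the two sides. With the changed basis set, the calculation has a reaction energy of -41.8 kcal/mol at B3LYP-D3(BJ)/6-31G(d)//B3LYP-D3(BJ)/def2-SVP in the gas phase, in electronic energy, between the separate, relaxed molecules of the two sides. The next single point comes out at a reaction energy of -40.0 kcal/mol at M06-2X/def2-TZVP//B3LYP-D3(BJ)/def2-SVP in the gas phase, in electronic energy, between the separate, relaxed molecules of the two sides. The remaining one stands at a reaction energy of -40.4 kcal/mol at PBE0-D3(BJ)/def2-TZVP//B3LYP-D3(BJ)/def2-SVP in the gas phase, in electronic energy, between the separate, relaxed molecules of the two sides. Outside that comparison, ωB97M-V/def2-TZVP, which benchmarks usually find more accurate, gives this step a barrier of 14.0 kcal/mol on the same geometries. For steps of this kind ωB97M-V/def2-TZVP puts the reaction energy about 4 kcal/mol lower than M06-2X/def2-TZVP does, which would make it about -44 kcal/mol for this step.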